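Which groups sit on the reacting atoms of `COC(=O)c1ccc(/[N:6]=[C:2](\C)[O:5][C:8](C)=O)cc1>>COC(=O)c1ccc([N:6]([C:2](C)=[O:5])[C:8](C)=O)cc1`? As drawn, from left to right, this step is a Mumm rearrangement.

N6 carries a benzene ring, and the ring position opposite N6 carries a methyl ester group. That ester group stands outside the labelled atoms. N6 is joined to C2 by a double bond. C2 carries a methyl group and O5. O5 is joined by single bonds to C2 and to C8. C8 is a carbonyl carbon: it carries a doubly bonded oxygen and a methyl group. O5 therefore bears an acetyl group, and the drawn reactant shows one carbonyl group on this chain, at C8.

How many molecules take part, and do they bear charges? One molecule goes to one molecule, and both structures are drawn neutral, with no formal charges.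

Which bonds change between the labelled atoms? N6-C8 forms as a new bond. O5-C8 breaks. C2-O5 rises to a double bond. C2-N6 drops to a single bond. The acetyl group built on C8 moves from O5 to N6 and keeps its own oxygen and methyl group. No hydrogen atom changes its partner.

What does the product hold that the reactant lacks? In `COC(=O)c1ccc([N:6]([C:2](C)=[O:5])[C:8](C)=O)cc1`, N6 bears two acetyl groups besides the benzene ring, and O5 is the carbonyl oxygen of the acetyl group built on C2.

Counted from the reactant at its lowest located minimum: electronic energies, gas phase, geometries from B3LYP-D3(BJ)/def2-SVP throughout. From B3LYP-D3(BJ)/def2-SVP to ωB97M-V/def2-TZVP this step's barrier goes from 17.8 kcal/mol to 20.7 kcal/mol: by +2.9 kcal/mol. Among the 39 steps of its class computed alike the median move is +1.9 kcal/mol; between +0.8 kcal/mol and +2.7 kcal/mol lie eight of ten: this step lies over the upper end of that span. Add the class's median to a barrier at B3LYP-D3(BJ)/def2-SVP: in eight of ten or more of these steps the sum lay within 1.1 kcal/mol of the barrier at ωB97M-V/def2-TZVP; on a next step of the class allow for as much. On this step itself 17.8 kcal/mol with the median added gives 19.7 kcal/mol, 1.0 kcal/mol from the 20.7 kcal/mol at ωB97M-V/def2-TZVP: within that allowance.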